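On seeing the structures, the forecaster thought of a shift in which one carbon changes its anchor within a small ring. The reactant is `[H]/N=[C:1](/N)[CH2:8]/[C:9](N)=[N:2]/C` and the product is `[H]/N=[C:1](/N)[N:2](C)[C:9](N)=[CH2:8]`. As drawn, C8-C1 breaks and C1-N2 forms. C8-C9 rises to a double bond, and C9-N2 drops to a single bond. The four reacting atoms C1, C8, C9 and N2 make up a ring of four atoms at the transition state.

The forecaster reasoned that a four-centre migration of this kind should be costly, because the small ring would give poor overlap. It reasoned further that the substituents should soften the cost. In the forecaster's view C1 could take on cationic character supported by its two nitrogen neighbours, while the fragment left at C8 was thought to carry negative charge spread toward N2. The forecaster pictured the transition state as a stabilised cation held above a stabilised anion, and it expected this to bring the barrier below that of a plain alkyl shift. The forecaster concluded that the barrier would still be large, since a bond to a saturated carbon would have to be given up. On geometry, the forecaster argued that the breaking bond should be the longer of the two, because carbon-carbon bonds were thought to be longer than carbon-nitrogen bonds and because C1 was expected to lean toward the nitrogen. The forecaster assumed that reactant and product would be close in energy, so it expected a central transition state.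

The geometry of the saddle point comes next: the calculation gives lengths of 1.59 Å for C1-N2 and 1.95 Å for C8-C1 at the transition state. For what follows, by bond order is meant the Wiberg bond order in the IAO basis, by charge the IAO charge, at B3LYP-D3(BJ)/def2-SVP on the data set's geometries. At the saddle point the calculation gives C1-N2 with a bond order of 0.72 at the transition state and C8-C1 with a bond order of 0.53. The two bonds that keep their atoms joined appear as C8-C9 with a bond order of 1.08 and C9-N2 with a bond order of 1.49. On how far each of the forming and breaking bonds has come: C1-N2 has made 66% of its change in bond order, and C8-C1 has made 46% of its change in bond order. The comparison of the two is explicit: at the transition state, C8-C1 is less advanced than C1-N2. As a single figure, on average the two forming and breaking bonds stand at 56% of their change in bond order at the transition state. The distribution of charge among the ring atoms is given by the calculation as a charge of 0.34 e on C1, a charge of -0.49 e on C8 and a charge of -0.14 e on N2.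

The energies need their convention stated: barriers are counted from the reactant as the data set optimised it on its own; unless something else is named they are given in electronic energy, in the gas phase, at B3LYP-D3/TZVP. The energies are the RGD1 data set's own, at B3LYP-D3/TZVP; the set assigned the saddle point to this reaction with a trained classifier and reports no path followed from it at a DFT level; bond orders and charges are ours, at B3LYP-D3(BJ)/def2-SVP on the data set's geometries. For the forward direction the calculation gives a barrier of 61.8 kcal/mol in electronic energy at B3LYP-D3/TZVP in the gas phase (above the reactant as the data set optimised it on its own). The balance between the two sides is a reaction energy of 11.7 kcal/mol in electronic energy at B3LYP-D3/TZVP in the gas phase (between the molecules of the two sides, each as the data set optimised it on its own). At this level the product lies further above the reactant than the forecaster had assumed. For the way back the calculation gives a reverse barrier of 50.1 kcal/mol in electronic energy at B3LYP-D3/TZVP in the gas phase (above the product as the data set optimised it on its own).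

The verdicts can now be taken item by item. On the height of the barrier, the blind forecast of 42.0 kcal/mol for the barrier in electronic energy at B3LYP-D3/TZVP in the gas phase (above the reactant as the data set optimised it on its own) came out 19.8 kcal/mol too low. On the forming bond, the blind forecast of 2.05 Å for C1-N2 at the transition state came out 0.46 Å too long. On the breaking bond, the forecast of 2.20 Å for C8-C1 came out 0.25 Å too long. On the position of the saddle point, the blind forecast that the transition state would be central holds: the saddle point is central.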